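A: The forecaster had the drawn structures, the bonds that change, the level, the medium and the question in front of it. It had no number of the calculation, so no energy and no distance.

B: Then show me what it had.

A: The step as drawn is `COC(=O)[C:10]1=[C:7](c2cc(F)cc(F)c2)[N:5](C)[C:8](=[O:2])[C:6]1=[O:1]>>COC(=O)[C:10](/[C:7](c1cc(F)cc(F)c1)=[N:5]/C)=[C:6]=[O:1].[C-:8]#[O+:2]`.

B: Name it.

A: The step drawn here, read from left to right, is a loss of carbon monoxide from a pyrrole-2,3-dione to an imidoylketene.

B: Walk me round the ring of the reactant.

A: It has five members: N5, C8, C6, C10 and C7. N5 bears a methyl group, C8 bears O2, C6 bears O1, C10 bears the ester group and C7 bears the difluorophenyl group. C10 and C7 share the ring double bond.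

B: What must change?

A: N5-C8 and C8-C6 break, so C8 leaves with O2 as carbon monoxide. Both bonds sit at C8, so the ring opens to a chain. C8-O2 rises to a triple bond, N5-C7 rises to a double bond, C10-C7 drops to a single bond and C6-C10 rises to a double bond. That leaves a ketene at C6 and an imine at C7.

B: What did the forecaster make of the carbon-carbon bond?

A: The forecaster reasoned that a bond between adjacent carbonyl carbons would be weak. It thought the shift of the double bond toward N5-C7 should help C6 slide into a ketene. So it expected C8-C6 to be largely broken at the transition state.

B: And the nitrogen side?

A: The forecaster argued that N5-C8 would be an amide-type bond strengthened by the nitrogen lone pair. It pictured that lone pair still partly holding C8 at the transition state. It expected only a moderate stretch of N5-C8 there.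

B: What about the barrier?

A: The forecaster reasoned that losing both bonds with nothing formed in return would be costly. It thought the ester and difluorophenyl groups should lower the barrier somewhat.

B: And the look of the saddle point?

A: The forecaster judged that the transition state would be central because one bond would be far advanced and the other would not.

B: Now the calculation. On what terms are its energies given?

A: Barriers are counted from the reactant at its lowest located minimum; unless something else is named they are given in free energy (low modes after Grimme, 1 M), in the gas phase, at ωB97M-V/def2-TZVP//B3LYP-D3(BJ)/def2-SVP.

B: How high is the climb?

A: The calculation gives a barrier of 37.9 kcal/mol in free energy (low modes after Grimme, 1 M) above the reactant at its lowest located minimum at ωB97M-V/def2-TZVP//B3LYP-D3(BJ)/def2-SVP in the gas phase. The blind forecast of 33.0 kcal/mol for the barrier in free energy (low modes after Grimme, 1 M) above the reactant at its lowest located minimum at ωB97M-V/def2-TZVP//B3LYP-D3(BJ)/def2-SVP in the gas phase was 4.9 kcal/mol too low.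

B: And the step as a whole?

A: It carries a 13.4 kcal/mol reaction energy in free energy (low modes after Grimme, 1 M) between the separate, relaxed molecules of the two sides at ωB97M-V/def2-TZVP//B3LYP-D3(BJ)/def2-SVP in the gas phase.

B: What sort of saddle point sits on that path?

A: The optimised structure has a single imaginary frequency of 207i cm-1, and the path has a single stage. Of the stretching of the two breaking bonds in the imaginary mode, C8-C6 makes up 61%.

B: Take the nitrogen bond.

A: The ring begins with N5-C8 measuring 1.40 Å at the reactant end of the path, and the saddle point has N5-C8 measuring 2.11 Å at the transition state. The forecast of 1.70 Å for N5-C8 was 0.41 Å too short.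

B: The other bond at C8?

A: On this side the path opens with C8-C6 measuring 1.56 Å at the reactant end of the path, and the saddle point shows C8-C6 measuring 2.26 Å at the transition state. The forecast of 2.15 Å for C8-C6 was 0.11 Å too short, which counts as a hit.

B: How much bonding remains across those two?

A: By bond order is meant the Wiberg bond order in the IAO basis, by charge the IAO charge, at B3LYP-D3(BJ)/def2-SVP. Here the bond order of N5-C8 at the transition state, 0.30, is larger than that of C8-C6, 0.24.

B: What of the bonds in the chain?

A: The saddle point shows an N5-C7 bond order of 1.72 at the transition state, a C10-C7 bond order of 1.09 and a C6-C10 bond order of 1.42. The two carbonyl groups show a C8-O2 bond order of 2.34 and a C6-O1 bond order of 2.04.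

B: And the charges on the two carbons that part company?

A: C8 carries 0.38 e on C8 at the reactant end of the path and 0.18 e on C8 at the transition state. C6 carries 0.31 e on C6 at the reactant end of the path and 0.46 e on C6 at the transition state.

B: Where on the path does the saddle point stand, then?

A: N5-C8 has covered 73% of the way to its product bond order, and C8-C6 has covered 72% of the way to its product bond order. The two breaking bonds have made 73% of their change in bond order on average. The blind forecast that the transition state would be central does not hold: the saddle point is late.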